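`o1[cH:3][cH:4][cH:5][cH:6]1.N#CC/[N:1]=[CH:8]/c1ccccc1`

Two bonds have to be made, C3-C8 and C6-N1, in `o1[cH:3][cH:4][cH:5][cH:6]1.N#CC/[N:1]=[CH:8]/c1ccccc1>>N#CC[N:1]1[C@H:6]2O[C@H:3]([CH:4]=[CH:5]2)[C@H:8]1c1ccccc1`. The step drawn here, read from left to right, is a hetero-Diels-Alder reaction of a diene with a heterodienophile. Nothing breaks outright. C8-N1 drops to a single bond, C3-C4 and C5-C6 each drop to a single bond, and C4-C5 rises to a double bond.

Read the drawing the way you read any scheme. In the five-membered furan ring, C3 and C6 are the two carbons bonded to oxygen, and those are the ends that get tied to the imine. C8 carries the phenyl group and N1 carries the cyanomethyl group. In the product the oxygen bridges C3 and C6, and a new ring of six atoms runs through N1, C8, C3, C4, C5 and C6.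

The saddle point and the minima on both sides were optimised at B3LYP-D3(BJ)/def2-SVP in gas phase. At the saddle point the reacting atoms form a ring of six atoms, and the structure is the exo one.

As someone who makes molecules, I want two numbers. How high is the barrier? Where does the product stand against the starting molecules? A third question comes with them: how far does each number differ when the optimised structures are kept and only the level is changed?

Unless the sentence names something else, read every energy as electronic energy at B3LYP-D3(BJ)/def2-SVP in the gas phase and every barrier as measured from the separated molecules. Getting over the saddle point means a 24.5 kcal/mol barrier above the separated molecules, in electronic energy at B3LYP-D3(BJ)/def2-SVP in the gas phase. The whole step carries a 3.2 kcal/mol reaction energy between the separate, relaxed molecules of the two sides, in electronic energy at B3LYP-D3(BJ)/def2-SVP in the gas phase.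

Now the other levels, one name at a time. The first stop is a 34.6 kcal/mol barrier above the separated molecules, in electronic energy at B3LYP/6-31G(d)//B3LYP-D3(BJ)/def2-SVP in the gas phase. Beside it stands a 12.7 kcal/mol reaction energy between the separate, relaxed molecules of the two sides, in electronic energy at B3LYP/6-31G(d)//B3LYP-D3(BJ)/def2-SVP in the gas phase. Set against B3LYP-D3(BJ)/def2-SVP, B3LYP/6-31G(d)//B3LYP-D3(BJ)/def2-SVP raises the barrier, counted from the separated molecules, by 10.1 kcal/mol; both barriers are in electronic energy in the gas phase.

Next comes a 24.0 kcal/mol barrier above the separated molecules, in electronic energy at B3LYP-D3(BJ)/6-31G(d)//B3LYP-D3(BJ)/def2-SVP in the gas phase. For the step as a whole there is a 2.5 kcal/mol reaction energy between the separate, relaxed molecules of the two sides, in electronic energy at B3LYP-D3(BJ)/6-31G(d)//B3LYP-D3(BJ)/def2-SVP in the gas phase. Set against B3LYP-D3(BJ)/def2-SVP, B3LYP-D3(BJ)/6-31G(d)//B3LYP-D3(BJ)/def2-SVP moves the barrier, counted from the separated molecules, by 0.5 kcal/mol: the two values count as about the same; both barriers are in electronic energy in the gas phase.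

Then comes a 23.4 kcal/mol barrier above the separated molecules, in electronic energy at M06-2X/6-31G(d)//B3LYP-D3(BJ)/def2-SVP in the gas phase. Next to that barrier stands a -2.0 kcal/mol reaction energy between the separate, relaxed molecules of the two sides, in electronic energy at M06-2X/6-31G(d)//B3LYP-D3(BJ)/def2-SVP in the gas phase. Set against B3LYP-D3(BJ)/def2-SVP, M06-2X/6-31G(d)//B3LYP-D3(BJ)/def2-SVP lowers the barrier, counted from the separated molecules, by 1.1 kcal/mol; both barriers are in electronic energy in the gas phase.

Two levels remain. The first of the pair brings a 27.6 kcal/mol barrier above the separated molecules, in electronic energy at ωB97X-D/6-311+G(d,p)//B3LYP-D3(BJ)/def2-SVP in the gas phase. Alongside comes a 0.0 kcal/mol reaction energy between the separate, relaxed molecules of the two sides, in electronic energy at ωB97X-D/6-311+G(d,p)//B3LYP-D3(BJ)/def2-SVP in the gas phase. Set against B3LYP-D3(BJ)/def2-SVP, ωB97X-D/6-311+G(d,p)//B3LYP-D3(BJ)/def2-SVP raises the barrier, counted from the separated molecules, by 3.1 kcal/mol; both barriers are in electronic energy in the gas phase. The second of the pair brings a 29.9 kcal/mol barrier above the separated molecules, in electronic energy at ωB97X-D/def2-TZVP//B3LYP-D3(BJ)/def2-SVP in the gas phase. With it comes a 2.5 kcal/mol reaction energy between the separate, relaxed molecules of the two sides, in electronic energy at ωB97X-D/def2-TZVP//B3LYP-D3(BJ)/def2-SVP in the gas phase. Set against B3LYP-D3(BJ)/def2-SVP, ωB97X-D/def2-TZVP//B3LYP-D3(BJ)/def2-SVP raises the barrier, counted from the separated molecules, by 5.4 kcal/mol; both barriers are in electronic energy in the gas phase.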